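The methyl member is `[CH:7]#[N+:6][NH-:5].C[C:4](C)=[CH2:1]>>C[C:4]1(C)[CH:7]=[N:6][NH:5][CH2:1]1`, and the cyano member is `[CH:7]#[N+:6][NH-:5].C[C:4](C#N)=[CH2:1]>>C[C@:4]1(C#N)[CH:7]=[N:6][NH:5][CH2:1]1`. One class holds both reactions shown: taken from left to right as drawn, either one is a 1,3-dipolar cycloaddition of a nitrile imine to an alkene.

Both reactions have the same nitrile imine, `[CH:7]#[N+:6][NH-:5]`, on the left-hand side, beside an alkene whose doubly bonded carbons are C1, a methylene end, and C4: `[CH2:1]=[C:4](C)C` in the methyl member and `[CH2:1]=[C:4](C)C#N` in the cyano member. On the right-hand side of each stands one molecule with a ring of five atoms, C1, C4, C7, N6 and N5: `C[C:4]1(C)[CH:7]=[N:6][NH:5][CH2:1]1` in the methyl member and `C[C@:4]1(C#N)[CH:7]=[N:6][NH:5][CH2:1]1` in the cyano member. The right-hand side has two bonds that the left-hand side lacks, C7-C4 and N5-C1. C4-C1 drops to a single bond, C7-N6 is triple on the left-hand side and double on the right-hand side, and the formal charges on N6 and N5 are gone. The one group that is changed stands on C4: methyl in the methyl member, cyano in the cyano member. C4 is an atom whose bonds change, so on both sides the group sits directly on such an atom: on the alkene carbon at the left, on the ring carbon between C7 and C1 at the right.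

Two reaction energies within 1.0 kcal/mol of each other are too close to call; otherwise the more negative one is named as the lower; both reaction energies are defined alike: the difference between the separate, relaxed molecules of the two sides, with the left-hand side subtracted; the level B3LYP-D3(BJ)/def2-SVP and the gas phase are common to the four reaction energies; the structures of reactants and products were optimised once, at B3LYP-D3(BJ)/def2-SVP, and their harmonic frequencies come from that level too; free energy is meant at 298.15 K, with each molecule as an ideal gas at 1 atm; two molecules end as one in both reactions: translation and rotation are given up for vibration, a loss of entropy that the free energy counts and the electronic energy does not. In electronic energy the methyl member shows a reaction energy of -60.1 kcal/mol, the cyano member one of -58.2 kcal/mol: a difference of 1.9 kcal/mol, and the methyl member lies lower. Taken in free energy, the reaction energy is -41.4 kcal/mol in the methyl member's case and -39.4 kcal/mol in the cyano member's; the two differ by 2.0 kcal/mol, with the methyl member the lower. On paper, the cyano member's reaction forwards and the methyl member's backwards add up to an exchange, whose energy is the cyano member's reaction energy less the methyl member's. The step from electronic energy to free energy changes the reaction energy of the methyl member by +18.7 kcal/mol and that of the cyano member by +18.8 kcal/mol; the difference between the two changes by 0.1 kcal/mol, from +1.9 kcal/mol to +2.0 kcal/mol. From 213 reactions of this class 178 pairs were formed and counted: by size, reaction energies shift by 19.4 kcal/mol in the median and differences change by 0.4 kcal/mol; eight in ten differences change by no more than 0.8 kcal/mol; 123 pairs can be ranked in electronic energy, and in free energy the ranking is unchanged in 113, reversed in none and lost, as too close, in 10; this pair was itself counted for the class. Given a further pair from this class, the difference in electronic energy serves as the estimate in free energy, to within 0.8 kcal/mol eight times out of ten; the ranking is kept in 113 of 123 ranked pairs; one reaction energy alone shifts by 19.4 kcal/mol in the median, at least double the 0.4 kcal/mol of a difference; the counts compare one setting with the other and give no verdict on the harmonic treatment. The rule, applied to this pair, misses by 0.1 kcal/mol, within the 0.8 kcal/mol allowed; in electronic energy as in free energy, the lower reaction energy belongs to the methyl member.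

How often such an estimate holds was counted on some computed cases of the class; for further cases it may hold less often.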